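Look at the open chain first, `CCC[C:9](/[CH:7]=[CH:1]\[CH:3]=[CH2:5])=[O:8]`. What sits on the reacting atoms? C9 is the carbonyl carbon: it bears O8, a propyl group, and C7. From C7 the chain runs through C1 and C3 to the terminal methylene C5. The double bond between C7 and C1 is drawn with C9 and C3 on the same side. In the product, `CCC[C:9]1=[CH:7][CH:1]=[CH:3][CH2:5][O:8]1`, you find a six-membered ring made of O8, C9, C7, C1, C3 and C5. One bond is new: C5-O8 forms. The others only shift. C9-O8 drops to a single bond, C7-C9 rises to a double bond, C1-C7 drops to a single bond, C3-C1 rises to a double bond, and C5-C3 drops to a single bond.

What would you say about the height of the barrier with no computer at hand? The forecaster reasoned that the chain could curl into the ring shape without any isomerisation about the double bond. It reasoned that an oxygen end should make the closure easier than in an all-carbon triene, because the lone pair and the polarised carbonyl group would help the new bond along. The propyl group was expected to matter hardly at all. And the reaction energy? The forecaster argued that a strong carbonyl double bond would have to be given up, so the gain should be small next to the all-carbon closure. It expected the ring to lie only slightly below the open dienone.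

Now you need a convention before any energy is named: what follows is electronic energy at ωB97M-V/def2-TZVP on geometries from B3LYP-D3(BJ)/def2-SVP in the gas phase wherever nothing else is named, with each barrier counted from the reactant at its lowest located minimum. With that fixed, the closure has a barrier in electronic energy above the reactant at its lowest located minimum at ωB97M-V/def2-TZVP//B3LYP-D3(BJ)/def2-SVP in the gas phase that comes to 22.9 kcal/mol. On the height of the saddle point, the blind forecast of 21.0 kcal/mol for the barrier in electronic energy above the reactant at its lowest located minimum at ωB97M-V/def2-TZVP//B3LYP-D3(BJ)/def2-SVP in the gas phase came out 1.9 kcal/mol too low, which counts as a hit. The ring itself lies at a reaction energy of -2.1 kcal/mol in electronic energy between the separate, relaxed molecules of the two sides at ωB97M-V/def2-TZVP//B3LYP-D3(BJ)/def2-SVP in the gas phase. The blind forecast of -4.0 kcal/mol for the reaction energy in electronic energy between the separate, relaxed molecules of the two sides at ωB97M-V/def2-TZVP//B3LYP-D3(BJ)/def2-SVP in the gas phase came out 1.9 kcal/mol too low, which counts as a hit.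

From where else can you count? The path ends in a minimum of its own on the reactant side, and from there the same saddle point has a barrier in electronic energy above the minimum at the reactant end of the path at ωB97M-V/def2-TZVP//B3LYP-D3(BJ)/def2-SVP in the gas phase that comes to 17.4 kcal/mol.

What do other levels make of the same geometries? Side by side, on the geometries optimised at B3LYP-D3(BJ)/def2-SVP, the saddle point's and those of the minima on both sides, the barrier in electronic energy above the reactant at its lowest located minimum in the gas phase comes to 21.9 kcal/mol at B3LYP-D3(BJ)/def2-SVP, 23.8 kcal/mol at M06-2X/6-31G(d), 23.4 kcal/mol at ωB97X-D/def2-SVP and 22.9 kcal/mol at ωB97M-V/def2-TZVP. Against the geometry's own level, going from B3LYP-D3(BJ)/def2-SVP to M06-2X/6-31G(d)//B3LYP-D3(BJ)/def2-SVP, in electronic energy in the gas phase, raises the barrier, counted from the reactant at its lowest located minimum, by 1.9 kcal/mol. Likewise, going from B3LYP-D3(BJ)/def2-SVP to ωB97X-D/def2-SVP//B3LYP-D3(BJ)/def2-SVP, in electronic energy in the gas phase, raises the barrier, counted from the reactant at its lowest located minimum, by 1.5 kcal/mol.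

Solvent models come at the end. For acetonitrile, going from the gas phase to a conductor-like polarizable continuum model of acetonitrile at B3LYP-D3(BJ)/def2-SVP, in electronic energy, raises the barrier, counted from the reactant at its lowest located minimum, by 1.2 kcal/mol, while going from the gas phase to the SMD (solvation model based on density) continuum model of acetonitrile at B3LYP-D3(BJ)/def2-SVP, in electronic energy, moves the barrier, counted from the reactant at its lowest located minimum, by 0.5 kcal/mol, which counts as about the same. For toluene, going from the gas phase to a conductor-like polarizable continuum model of toluene at B3LYP-D3(BJ)/def2-SVP, in electronic energy, moves the barrier, counted from the reactant at its lowest located minimum, by 0.6 kcal/mol, which counts as about the same, and going from the gas phase to the SMD (solvation model based on density) continuum model of toluene at B3LYP-D3(BJ)/def2-SVP, in electronic energy, moves the barrier, counted from the reactant at its lowest located minimum, by 0.1 kcal/mol, which counts as about the same.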